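I start with what is drawn. The reactant is `CC[C:6](=O)[C:5](C)(N)[CH3:7]`. C6 is a carbonyl carbon. It carries an ethyl group on one side and C5 on the other. C5 has four neighbours: C6, an amino group, a methyl group, and C7. C7 is itself a methyl carbon, and H7 is one of its hydrogens.

Now the products, `C[C:5](N)=[CH2:7]` and `CC[CH:6]=O`. The molecule has come apart into two fragments. C5 keeps its nitrogen, its methyl group and C7. C6 keeps its oxygen and its ethyl group, and it now bears the former H7.

I list the changes. C5-C6 breaks. C7-H7 breaks. C6-H7 forms. C5-C7 rises to a double bond. That is the whole ledger, and I commit to it.

What shape must the saddle point take? H7 has to travel from C7 to C6, and C5 lies between those two carbons. The reacting atoms H7, C7, C5 and C6 form a ring of four atoms at the saddle point.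

Next I need an energy, and an energy needs a convention. Here barriers are counted from the minimum at the reactant end of the path; unless something else is named they are given in electronic energy, in the gas phase, at B3LYP-D3(BJ)/def2-SVP. The saddle point and the minima on both sides were optimised at that level. Every other level is a single point on those geometries.

How high is the climb where the geometries were found? The calculation gives a barrier of 81.8 kcal/mol in electronic energy above the minimum at the reactant end of the path at B3LYP-D3(BJ)/def2-SVP in the gas phase. And where does the path end? The fragments arrive with a reaction energy of 18.7 kcal/mol in electronic energy between the minima at the two ends of the path at B3LYP-D3(BJ)/def2-SVP in the gas phase.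

My open questions are plain. What does the dispersion term do to this barrier? What do the other levels return for it?

I begin by taking the dispersion term away and keeping the rest. That leaves a barrier of 81.7 kcal/mol in electronic energy above the minimum at the reactant end of the path at B3LYP/def2-SVP//B3LYP-D3(BJ)/def2-SVP in the gas phase. For the term itself, at B3LYP-D3(BJ)/def2-SVP, in electronic energy, the D3(BJ) dispersion term moves the barrier, counted from the minimum at the reactant end of the path, by 0.1 kcal/mol, which counts as about the same. The end of the path comes with a reaction energy of 17.2 kcal/mol in electronic energy between the minima at the two ends of the path at B3LYP/def2-SVP//B3LYP-D3(BJ)/def2-SVP in the gas phase.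

On to the next name. This single point returns a barrier of 83.2 kcal/mol in electronic energy above the minimum at the reactant end of the path at M06-2X/def2-TZVP//B3LYP-D3(BJ)/def2-SVP in the gas phase. Against the geometry's own level, going from B3LYP-D3(BJ)/def2-SVP to M06-2X/def2-TZVP//B3LYP-D3(BJ)/def2-SVP, in electronic energy in the gas phase, raises the barrier, counted from the minimum at the reactant end of the path, by 1.4 kcal/mol. For the two fragments I note a reaction energy of 20.0 kcal/mol in electronic energy between the minima at the two ends of the path at M06-2X/def2-TZVP//B3LYP-D3(BJ)/def2-SVP in the gas phase.

One level remains. Its answer for the climb is a barrier of 84.5 kcal/mol in electronic energy above the minimum at the reactant end of the path at ωB97M-V/def2-TZVP//B3LYP-D3(BJ)/def2-SVP in the gas phase. Its end point stands at a reaction energy of 20.7 kcal/mol in electronic energy between the minima at the two ends of the path at ωB97M-V/def2-TZVP//B3LYP-D3(BJ)/def2-SVP in the gas phase. As for the shift, going from B3LYP-D3(BJ)/def2-SVP to ωB97M-V/def2-TZVP//B3LYP-D3(BJ)/def2-SVP, in electronic energy in the gas phase, raises the barrier, counted from the minimum at the reactant end of the path, by 2.7 kcal/mol.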